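`C[C@H]1C[C@H:7]1[CH:5]=O`

Which bonds are made and broken at H5, H7, C5 and C7 in `C[C@H]1C[C@H:7]1[CH:5]=O>>C[C@H]1C[C:7]1=[C:5]=O.[H][H]`, and what does the barrier of this step come to?

A hydrogen-hydrogen bond forms, two carbon-hydrogen bonds break and a carbon-carbon single bond becomes a double bond: this pattern the step shares with the other members of its class, steps that start from one molecule, all from two public data sets, all recomputed at one level. For the class it counts which bonds change and which of them share an atom, nothing else in the molecule; no member has more than 9 non-hydrogen atoms.

The reactant, `C[C@H]1C[C@H:7]1[CH:5]=O`, is a three-membered carbon ring with a methyl group on one ring carbon, a formyl group on a second, C7, and a methylene as the third. C7 is drawn as a stereocentre and bears H7 beside the formyl carbon C5. C5 lies outside the ring and bears H5 and a doubly bonded oxygen. The two hydrogens that are lost therefore stand on adjacent carbons, one on the ring and one on the formyl group. C7-H7 breaks and C5-H5 breaks in the same step, and H7-H5 forms, which gives a molecule of dihydrogen, `[H][H]`. At the saddle point the reacting atoms H5, H7, C5 and C7 form a ring of four atoms. C7-C5 rises to a double bond. The organic product, `C[C@H]1C[C:7]1=[C:5]=O`, is a ketene with its new double bond at the ring: C7 now bears C5 and its two ring neighbours, and C5 bears C7 and the oxygen alone, by a double bond to each.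

Measured from the minimum at the reactant end of the path, the two barriers share one level, B3LYP-D3(BJ)/def2-SVP in the gas phase, which also gave geometries and harmonic frequencies; in this class one molecule passes through the saddle point. No vibration is ever at rest; what all of them keep at absolute zero is the zero-point energy, and its change enters the barrier. With zero-point energy the barrier of this step reads 82.7 kcal/mol, in electronic energy 89.4 kcal/mol: they differ by the correction, -6.7 kcal/mol. Among 87 steps of this class the correction runs from -7.6 kcal/mol to -5.9 kcal/mol in four cases of five, with -6.7 kcal/mol as its median; the step told here lies inside that range. Taking 6.7 kcal/mol off the electronic barrier of each of these steps gave the one with zero-point energy to within 0.9 kcal/mol in at least four cases in five: the margin to keep. Here: 89.4 kcal/mol less 6.7 kcal/mol leaves 82.7 kcal/mol, against 82.7 kcal/mol computed: 0.0 kcal/mol apart, inside the margin.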